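How high is the barrier of the step below, and which number does that word stand for? The ring of `CCOC(=O)[C:8]1=[C:4](C(=O)OC)[CH2:5][N:1]=[N:2][CH2:3]1` has six atoms. An ethyl ester group sits on C8 and a methyl ester group on C4, and these two ring carbons share the carbon-carbon double bond. Next to them stand the methylene carbons C3 and C5, which carry no substituent. C3 is bonded to N2 and C5 to N1, and the two nitrogens share a double bond. Drawn in full, the step is `CCOC(=O)[C:8]1=[C:4](C(=O)OC)[CH2:5][N:1]=[N:2][CH2:3]1>>CCOC(=O)[C:8]([C:4](C(=O)OC)=[CH2:5])=[CH2:3].[N:1]#[N:2]`. Reading the two sides against each other, C5-N1 and C3-N2 break. C5-C4 and C8-C3 each rise to a double bond, C4-C8 drops to a single bond, and N2-N1 rises to a triple bond.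

The step drawn here, read from left to right, is a retro-Diels-Alder loss of dinitrogen from a 3,6-dihydropyridazine to a diene.

Three questions are open. How high does the saddle point stand? How does that figure move from one kind of energy to the next? And how does it move from one level of theory to another? Barriers are counted from the reactant at its lowest located minimum; unless something else is named they are given in electronic energy, in the gas phase, at ωB97M-V/def2-TZVP//B3LYP-D3(BJ)/def2-SVP. On that footing the step has a 12.2 kcal/mol barrier in electronic energy above the reactant at its lowest located minimum at ωB97M-V/def2-TZVP//B3LYP-D3(BJ)/def2-SVP in the gas phase.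

Zero-point energy is the vibrational energy that a molecule keeps even at absolute zero. With this term included, the saddle point has a 10.4 kcal/mol barrier in electronic energy with zero-point energy above the reactant at its lowest located minimum at ωB97M-V/def2-TZVP//B3LYP-D3(BJ)/def2-SVP in the gas phase. The next kind of energy gives a 10.5 kcal/mol barrier in enthalpy above the reactant at its lowest located minimum at ωB97M-V/def2-TZVP//B3LYP-D3(BJ)/def2-SVP in the gas phase. One step on, the ring faces a 10.6 kcal/mol barrier in free energy (harmonic, 1 atm) above the reactant at its lowest located minimum at ωB97M-V/def2-TZVP//B3LYP-D3(BJ)/def2-SVP in the gas phase. A new treatment of the low modes brings a 10.4 kcal/mol barrier in free energy (low modes after Grimme, 1 atm) above the reactant at its lowest located minimum at ωB97M-V/def2-TZVP//B3LYP-D3(BJ)/def2-SVP in the gas phase. The standard state is the remaining choice, and for the harmonic treatment the calculation has a 10.6 kcal/mol barrier in free energy (harmonic, 1 M) above the reactant at its lowest located minimum at ωB97M-V/def2-TZVP//B3LYP-D3(BJ)/def2-SVP in the gas phase. For the Grimme treatment the corresponding figure is a 10.4 kcal/mol barrier in free energy (low modes after Grimme, 1 M) above the reactant at its lowest located minimum at ωB97M-V/def2-TZVP//B3LYP-D3(BJ)/def2-SVP in the gas phase.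

Now the level of theory, on unchanged structures. Keeping the structures of the saddle point and of the minima on both sides as B3LYP-D3(BJ)/def2-SVP gave them, the barrier in electronic energy above the reactant at its lowest located minimum in the gas phase is 10.0 kcal/mol at B3LYP-D3(BJ)/def2-SVP, 9.2 kcal/mol at B3LYP-D3(BJ)/6-31G(d), 10.9 kcal/mol at M06-2X/6-311+G(d,p), 10.9 kcal/mol at M06-2X/def2-TZVP and 12.2 kcal/mol at ωB97M-V/def2-TZVP. Each of these levels can then be compared with the one that supplied the geometries. For the smaller basis, set against B3LYP-D3(BJ)/def2-SVP, B3LYP-D3(BJ)/6-31G(d)//B3LYP-D3(BJ)/def2-SVP moves the barrier, counted from the reactant at its lowest located minimum, by 0.8 kcal/mol, which counts as about the same, both in electronic energy in the gas phase. Turning to the other functional, set against B3LYP-D3(BJ)/def2-SVP, M06-2X/6-311+G(d,p)//B3LYP-D3(BJ)/def2-SVP moves the barrier, counted from the reactant at its lowest located minimum, by 0.9 kcal/mol, which counts as about the same, both in electronic energy in the gas phase. With its second basis set, set against B3LYP-D3(BJ)/def2-SVP, M06-2X/def2-TZVP//B3LYP-D3(BJ)/def2-SVP moves the barrier, counted from the reactant at its lowest located minimum, by 0.9 kcal/mol, which counts as about the same, both in electronic energy in the gas phase.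

The step leads to the diene and dinitrogen. It has a reaction energy of -39.0 kcal/mol in electronic energy between the minima at the two ends of the path at ωB97M-V/def2-TZVP//B3LYP-D3(BJ)/def2-SVP in the gas phase. It also has a reaction energy of -33.3 kcal/mol in electronic energy between the minima at the two ends of the path at B3LYP-D3(BJ)/def2-SVP in the gas phase.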